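Student: In `C=[C:6]([C:5]#N)[C:2]1(C)C[NH:4]1>>C=[C:6]=[C:2](C)C[NH:4][C:5]#N`, which bonds change, and how far does the barrier of this step depend on the kind of calculation?

Tutor: One bond has to be made, N4-C5, and two have to be broken, C6-C5 and C2-N4. The class of this step gathers steps that start from one molecule, drawn from two public data sets and recomputed alike, in each of which, as here, a carbon-nitrogen bond forms, a carbon-carbon bond breaks, a carbon-nitrogen bond breaks and a carbon-carbon single bond becomes a double bond. Membership goes by the changing bonds and by which of them share an atom, not by what else the molecule bears; the largest member has 10 non-hydrogen atoms. The reactant, `C=[C:6]([C:5]#N)[C:2]1(C)C[NH:4]1`, is an aziridine: a three-membered ring of C2, N4 and a methylene carbon, with a hydrogen on N4. C2 is a quaternary ring carbon; beside N4 and the ring methylene it bears a methyl group and C6. C6 is an alkene carbon with a terminal methylene group, and it also carries the cyano group through C5. At the saddle point C2, N4, C5 and C6 are the reacting atoms, in a ring of four atoms. C2-C6 rises to a double bond. C6 is now the central carbon of an allene, between the terminal methylene and C2, and C2 bears the methyl group and the methylene carbon that leads to N4. N4 now bears the cyano group, its hydrogen and that methylene carbon: the product, `C=C=C(C)CNC#N`, is an open-chain cyanamide.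

Electronic energies in the gas phase, barriers from the minimum at the reactant end of the path; both levels on geometries from B3LYP-D3(BJ)/def2-SVP. This step's barrier reads 65.2 kcal/mol at B3LYP-D3(BJ)/def2-SVP and 71.8 kcal/mol at ωB97M-V/def2-TZVP, a move by +6.6 kcal/mol. Of its class 419 steps are computed alike: for them that move has a median of +3.8 kcal/mol, and eight of ten lie between +0.7 kcal/mol and +7.7 kcal/mol: this step lies inside that span. The class moves by +3.8 kcal/mol in the median, by less than its allowance; on a single step the median may help or not; for a next step of this class computed alike, add the class's median to its barrier at B3LYP-D3(BJ)/def2-SVP and allow 3.9 kcal/mol either way for the barrier at ωB97M-V/def2-TZVP: eight of ten or more of the counted steps lay inside. Left as it stands, this step's 65.2 kcal/mol at B3LYP-D3(BJ)/def2-SVP lies 6.6 kcal/mol from its barrier at ωB97M-V/def2-TZVP; with the median added the sum reads 69.0 kcal/mol and misses by 2.8 kcal/mol: within the allowance. This step belongs to the 419 steps counted.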